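Student: What has to happen when this alcohol meets this carbonyl oxide?

Tutor: Two bonds have to be made and one broken, and the drawing shows which: `C1C[C:4](=[O+:1][O-:6])C1.N#Cc1cccc(C[OH:2])c1>>N#Cc1cccc(C[O:2][C:4]2([O:1][OH:6])CCC2)c1`. C4-O2 forms, O6-H2 forms, and O2-H2 breaks.

Let us read the drawing slowly. The left-hand partner holds a four-membered carbon ring. One ring carbon, C4, is double-bonded to O1; O1 bears a positive formal charge and is bonded to O6, which bears a negative formal charge. The right-hand partner is an alcohol: a benzene ring carries a cyano group and, in the meta position to it, a methylene group, and that methylene group holds O2, with H2 on O2.

On the product side, C4 carries both O2 and O1, and the chain runs on from O1 to O6 and H2. C4-O1 drops to a single bond. Neither O1 nor O6 bears a formal charge any more. H2 ends on O6, and O2 ends on C4, so the two new bonds reach the two ends of the chain of C4, O1 and O6. The benzene ring, the cyano group and the rest of the four-membered ring keep all their bonds as drawn. That leaves four atoms to watch on the way: C4, O2, O6 and H2, with O1 between C4 and O6.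

The step drawn here, read from left to right, is an addition of the O-H bond of a single water or alcohol molecule across a carbonyl oxide, computed in the gas phase.

A word on conventions: the level is B3LYP-D3(BJ)/def2-SVP in the gas phase, the energies are given in electronic energy and a barrier is counted from the complex of the two partners, unless something else is named. In the same way, by bond order is meant the Wiberg bond order in the IAO basis, by charge the IAO charge.

Now walk along the path with your eye on H2, on O2 and on C4: once 3% of the stretch of the path in which the bonds change lies behind, the electronic energy at B3LYP-D3(BJ)/def2-SVP in the gas phase has come to 7.7 kcal/mol above the complex of the two partners; C4-O2 measures 2.34 Å (bond order 0.10), O6-H2 measures 1.65 Å (0.17), O2-H2 measures 1.01 Å (0.71).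

How high is the barrier? The calculation gives a barrier that comes to 11.1 kcal/mol above the complex of the two partners, in electronic energy at B3LYP-D3(BJ)/def2-SVP in the gas phase, and beside it stands a barrier that comes to 11.2 kcal/mol above the complex of the two partners, in electronic energy at ωB97M-V/def2-TZVP//B3LYP-D3(BJ)/def2-SVP in the gas phase.

Where does the transition state lie? The transition state is reached at 35% of the stretch of the path in which the bonds change. Now count in bond orders: the three forming and breaking bonds have made 31% of their change in bond order at the transition state, on average: by that measure (under 40% early, over 60% late) it is early; where it lies on the way, in per cent of the stretch, is another measure. As for the profile, the path has a single stage.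

Then what has become of O2-H2 and O6-H2? Once 51% of the stretch of the path in which the bonds change lies behind, the electronic energy at B3LYP-D3(BJ)/def2-SVP in the gas phase has come to 4.4 kcal/mol above the complex of the two partners; C4-O2 measures 1.88 Å (bond order 0.57), O6-H2 measures 1.03 Å (0.66), O2-H2 measures 1.47 Å (0.22).

The point at 51% of that stretch is not the path's end: its energy stands 33.7 kcal/mol above the minimum at the product end of the path. The calculation gives a -29.3 kcal/mol reaction energy between the minima at the two ends of the path, in electronic energy at B3LYP-D3(BJ)/def2-SVP in the gas phase.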